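Student: What does this fragmentation have to do to its bonds, and how high is its barrier from one level of theory to another?

Tutor: Begin with the bonds. In the reactant `[H]/N=[C:8](\[O:9]O)[NH:7][CH:1]=C` the vinyl carbon C1 is attached to the nitrogen N7, N7 is attached to the central carbon C8, and C8 carries the hydroperoxy oxygen O9. The products are `C=[CH:1][O:9]O` and `N=[C:8]=[NH:7]`. Comparing the two sides, N7-C1 breaks and C8-O9 breaks, while C1-O9 forms. The vinyl group therefore changes hands: it leaves nitrogen and ends on the oxygen that C8 gives up. N7-C8, drawn single in the reactant, rises to a double bond in the fragment that is left. The whole change reads `[H]/N=[C:8](\[O:9]O)[NH:7][CH:1]=C>>C=[CH:1][O:9]O.N=[C:8]=[NH:7]`.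

The four atoms C1, N7, C8 and O9 are all involved in the same step, and at the saddle point the reacting atoms form a ring of four atoms.

The structures leave several things open. How high is the barrier for such an exchange? What does it come to when other levels are applied to the same optimised saddle point and minima? And how much energy separates the two ends of the path?

An energy needs a convention, and here the level is B3LYP-D3(BJ)/def2-SVP in the gas phase and the energies are given in electronic energy, unless something else is named; a barrier is counted from the minimum at the reactant end of the path. The other levels are single points on the structures optimised in this way.

Now the climb to the four-membered saddle point. In the calculation, the barrier in electronic energy above the minimum at the reactant end of the path in the gas phase, always with the saddle point and the minima on both sides as optimised at B3LYP-D3(BJ)/def2-SVP, comes to 76.7 kcal/mol at B3LYP-D3(BJ)/def2-SVP, 77.0 kcal/mol at B3LYP/def2-SVP and 77.2 kcal/mol at ωB97M-V/def2-TZVP.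

The reaction energies come next, in the same order of levels. The geometry's own level yields a reaction energy in electronic energy between the minima at the two ends of the path at B3LYP-D3(BJ)/def2-SVP in the gas phase that comes to 17.4 kcal/mol. With the dispersion term left off, the result is a reaction energy in electronic energy between the minima at the two ends of the path at B3LYP/def2-SVP//B3LYP-D3(BJ)/def2-SVP in the gas phase that comes to 16.3 kcal/mol. The third level returns a reaction energy in electronic energy between the minima at the two ends of the path at ωB97M-V/def2-TZVP//B3LYP-D3(BJ)/def2-SVP in the gas phase that comes to 15.4 kcal/mol.

What remains is the shift of the barrier against the geometry's own level. For the first of the single points, set against B3LYP-D3(BJ)/def2-SVP, B3LYP/def2-SVP//B3LYP-D3(BJ)/def2-SVP moves the barrier, counted from the minimum at the reactant end of the path, by 0.3 kcal/mol, which counts as about the same, both in electronic energy in the gas phase. For the other, set against B3LYP-D3(BJ)/def2-SVP, ωB97M-V/def2-TZVP//B3LYP-D3(BJ)/def2-SVP moves the barrier, counted from the minimum at the reactant end of the path, by 0.5 kcal/mol, which counts as about the same, both in electronic energy in the gas phase.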